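The diene `COC/[CH:8]=[CH:4]/[CH2:3][CH2:7]/[CH:2]=[CH:5]/C` carries a methyl group on C5 and a methoxymethyl group on C8, and its ether oxygen stands one carbon away from C8. C5 and C8 are alkene carbons at the two ends of the reacting frame, and the methylenes C3 and C7 lie between the two alkenes, joined to each other. What has to change can be read off the drawing. C5-C8 forms and C7-C3 breaks. C2-C7 rises to a double bond, C3-C4 rises to a double bond, C5-C2 drops to a single bond and C4-C8 drops to a single bond. In the product C8 bears a vinyl group made of C4 and C3, and C5 bears one made of C2 and C7, next to its methyl group.

Does the drawing leave one way to do this? It leaves two. The reacting atoms form a ring of six atoms at the transition state, and that ring can be a chair or a boat. Both paths start from the same structure and change the same bonds; they go by the shape of that ring. The chair path is `COC/[CH:8]=[CH:4]/[CH2:3][CH2:7]/[CH:2]=[CH:5]/C>>COC[C@H:8]([C@@H:5](C)[CH:2]=[CH2:7])[CH:4]=[CH2:3]`, ending in `C=C[C@H](COC)[C@@H](C)C=C`. The boat path is `COC/[CH:8]=[CH:4]/[CH2:3][CH2:7]/[CH:2]=[CH:5]/C>>COC[C@H:8]([C@H:5](C)[CH:2]=[CH2:7])[CH:4]=[CH2:3]`, ending in `[CH2:7]=[CH:2][C@@H:5](C)[C@H:8]([CH:4]=[CH2:3])COC`. The two products carry the same groups on the same atoms and differ in the relative configuration of C5 and C8.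

So far there is only the drawing, without a length or an energy. Which shape should have the lower barrier, and by how much? The forecaster reasoned that the chair would keep the two allyl fragments staggered along the bonds that form and break. It thought that the boat would eclipse the terminal carbons and, mistakenly, that it would push them toward one another (it is the central allyl carbons, C2 and C4, that a boat crowds together). The forecaster judged that neither the methyl group nor the ether group would be large or polar enough to reverse this. The forecaster expected that the chair path would have the lower barrier. The forecaster expected that the gap would be of the size typical for open-chain hexadienes, reduced somewhat by the small substituents.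

Energies are given in electronic energy at ωB97M-V/def2-TZVP//B3LYP-D3(BJ)/def2-SVP in the gas phase, unless something else is named, and a barrier is counted from the reactant at its lowest located minimum. On the two barriers, the blind forecast that the chair path would have the lower barrier holds: the barrier in electronic energy above the reactant at its lowest located minimum at ωB97M-V/def2-TZVP//B3LYP-D3(BJ)/def2-SVP in the gas phase on the chair path, 40.7 kcal/mol, is lower than that on the boat path, 49.8 kcal/mol. The blind forecast of 6.0 kcal/mol for the gap by which the chair path would lie below the other, both barriers taken in electronic energy above the reactant at its lowest located minimum at ωB97M-V/def2-TZVP//B3LYP-D3(BJ)/def2-SVP in the gas phase, came out 3.1 kcal/mol too small.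

What has to be known next is the gap itself. The barrier in electronic energy above the reactant at its lowest located minimum at ωB97M-V/def2-TZVP//B3LYP-D3(BJ)/def2-SVP in the gas phase of the chair path lies 9.1 kcal/mol below that of the boat path. On these barriers, the chair path is favoured over the boat path, of the paths computed. Do the two products sit at different energies? The reaction energy in electronic energy between the separate, relaxed molecules of the two sides at ωB97M-V/def2-TZVP//B3LYP-D3(BJ)/def2-SVP in the gas phase on the boat path, 1.2 kcal/mol, and that on the chair path, 1.2 kcal/mol, are about the same. And at the level used for the geometries? The barrier in electronic energy above the reactant at its lowest located minimum at B3LYP-D3(BJ)/def2-SVP in the gas phase on the chair path, 34.7 kcal/mol, is lower than that on the boat path, 41.9 kcal/mol.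

Energies leave the structures of the two saddle points unseen. How far have the bonds changed at each of them? Here by bond order is meant the Wiberg bond order in the IAO basis, at B3LYP-D3(BJ)/def2-SVP. The mean share of their change in bond order that the two forming and breaking bonds have made at the boat transition state, 53%, and that at the chair transition state, 54%, are about the same, and the transition state is central in both paths. A mean can hide the split between two bonds, and that split needs its own number. The synchronicity at the chair transition state, 0.89, is larger than that at the boat transition state, 0.74. On the boat path the split can be named: at the boat transition state, C7-C3 is further along than C5-C8.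

What do the distances say, bond by bond? For the forming bond, C5-C8 at the boat transition state, 2.28 Å, is longer than that bond at the chair transition state, 2.12 Å. For the breaking bond, C7-C3 at the chair transition state, 2.17 Å, is shorter than that bond at the boat transition state, 2.32 Å. Does the C7-C3 distance at the transition state go along with the barrier in this pair?

In this pair the lower barrier in electronic energy above the reactant at its lowest located minimum at ωB97M-V/def2-TZVP//B3LYP-D3(BJ)/def2-SVP in the gas phase goes with the shorter C7-C3 distance at the transition state.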